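How far along its path does the saddle point of this step lie, and where does that place the step among others of its class?

In `C[c:11]1[n:4][n:9][cH:1][n:2][n:8]1.CNC(=O)[CH:7]=[CH2:3]>>CNC(=O)[C@@H:7]1[C@@:11]2(C)[N:4]=[N:9][C@H:1]([N:2]=[N:8]2)[CH2:3]1`, the reacting ring carbon C11 carries a methyl group, and the reacting ring carbon C1 carries a hydrogen atom. C11 has N4 and N8 as neighbours in the ring, and C1 has N9 and N2. On the other partner, C7 carries a hydrogen atom and an amide group, bonded through the carbonyl carbon of that group. The amide nitrogen carries a methyl group and a hydrogen atom. C3 is the methylene end of the double bond C7-C3. As drawn, from left to right, this step is a Diels-Alder reaction of an azine with an alkene.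

The azine has a ring of six members, four nitrogens and two carbons. Two bonds form, C11-C7 and C1-C3. The ring carbon with the methyl group thus meets the alkene carbon with the amide group, and the ring carbon with the hydrogen atom meets the methylene end. No bond breaks in the step as drawn. Within the azine ring, C11-N4 drops to a single bond, C11-N8 drops to a single bond, N9-C1 drops to a single bond and N2-C1 drops to a single bond. In the same step, N4-N9 rises to a double bond and N8-N2 rises to a double bond. On the alkene, C7-C3 drops to a single bond.

The product is bicyclic. C11 and C1 are its bridgeheads, joined by three bridges of two atoms each: N4-N9, N8-N2 and C7-C3. C11 is bonded to its methyl carbon, N4, N8 and C7, and carries no hydrogen atom. C1 is bonded to its hydrogen atom, N9, N2 and C3. C7 keeps its amide group and its hydrogen atom and is bonded to C11 and C3. C3 keeps two hydrogen atoms and is bonded to C1 and C7. The methyl group and the amide group thus stand on the neighbouring carbons C11 and C7.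

A bond's progress is the share made of its change in Wiberg bond order from end to end of the path; the energies, electronic, in the gas phase, at B3LYP-D3(BJ)/def2-SVP, count from the complex of the two partners. 16.1 kcal/mol up to the saddle point, -14.2 kcal/mol from end to end of the path. The saddle point has C11-C7 at 2.23 Å (bond order 0.32) and C1-C3 at 2.05 Å (bond order 0.43). There the two forming bonds have come 40% of their way on the mean; in its class, 210 steps computed alike, the median is 42% and eight of ten lie between 39% and 44%: this step lies at the lower edge of that span, within a point of its end. Halved at the median of their reaction energies, -7.0 kcal/mol, these steps show a median of 41% at the saddle points of the more downhill half and of 43% in the other half: in this class the bonds have come less far at the saddle points of the more downhill steps; this step is of the more downhill half. Three classes computed alike, in the order of their median reaction energies, each with that median and with the median of how far the bonds have come at its saddle points: 118 steps of the kind a 1,3-dipolar cycloaddition of a nitrile oxide to an alkyne: -76.2 kcal/mol, 18%; 94 steps of the kind a six-electron ring closure of a dienylketene to a cyclohexa-2,4-dienone: -28.2 kcal/mol, 28%; this step's own class, 210 steps: -7.0 kcal/mol, 42%. In this step's class the bonds have come within 3 points of the class's median in eight of ten or more of the steps: so much to allow for on a next step of the class; less far the more downhill that next step is. At the more reliable ωB97M-V/def2-TZVP the median reaction energy for this step's class would be about -13 kcal/mol in place of -7.0 kcal/mol.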